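The reacting atoms of `COc1ccc(/[N:7]=[CH:8]/[O:3][C:4](C)=O)cc1` carry these groups: N7 bears a benzene ring with a methoxy group para to it, C8 bears a hydrogen, and O3 bears the acetyl carbon C4. The product as drawn is `COc1ccc([N:7]([CH:8]=[O:3])[C:4](C)=O)cc1`. As drawn, from left to right, this step is a Mumm rearrangement. On the reactant side, a chain of N7, C8, O3 and C4 hangs from the ring. N7 is double-bonded to C8, C8 is single-bonded to O3, and O3 is single-bonded to C4. C4 has a doubly bonded oxygen and a methyl group of its own, and O3 is the ester oxygen of this acetyl unit. N7 has two partners, the ring carbon and C8. The product is an imide: N7 has three carbon partners, the ring carbon, C8 and C4, all joined by single bonds. C8 is a formyl carbon, holding its hydrogen and a double bond to O3, and C4 is the carbonyl carbon of an acetyl group on nitrogen. N7-C4 forms and O3-C4 breaks, as C4 passes from O3 to N7. C8-O3 rises to a double bond. C8-N7 drops to a single bond. Neither side carries a formal charge. One set of geometries, optimised at B3LYP-D3(BJ)/def2-SVP, serves both levels; a reaction energy is the difference between the reactant and the product, each at its lowest located minimum; the energies are electronic, in the gas phase. The reaction energy of this step is -18.3 kcal/mol at B3LYP-D3(BJ)/def2-SVP, -17.4 kcal/mol at ωB97M-V/def2-TZVP; that is a shift of +0.9 kcal/mol. Over 147 counted steps of this class, the median shift is +2.3 kcal/mol and eight of ten fall between +1.5 kcal/mol and +3.1 kcal/mol; this step is among those counted and lies under that span. As to a further step of the class, its reaction energy at B3LYP-D3(BJ)/def2-SVP plus 2.3 kcal/mol stands for the one at ωB97M-V/def2-TZVP, usually to within 0.8 kcal/mol, as far as that span reaches from the median; the margin tells how well the one level can stand in for the other in this class, not how accurate either is. Applied to this step, the rule turns -18.3 kcal/mol into -16.0 kcal/mol (plus 2.3 kcal/mol), where ωB97M-V/def2-TZVP gives -17.4 kcal/mol, a gap of 1.4 kcal/mol, outside the margin.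

How often such an estimate holds was counted on some computed cases of the class; for further cases it may hold less often.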